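Every path here starts from the same two molecules: the diene `Cl[C:7]([CH:2]=[CH2:5])=[CH2:4]`, with its chlorine on C7, and the dienophile `O=[N+]([O-])/[CH:8]=[CH:6]/C(F)(F)F`, with the nitro group on C8 and the trifluoromethyl group on C6. The ends of the diene are C4 and C5, and each can meet either carbon of the dienophile. On the meta connection, `Cl[C:7]([CH:2]=[CH2:5])=[CH2:4].O=[N+]([O-])/[CH:8]=[CH:6]/C(F)(F)F>>O=[N+]([O-])[C@@H:8]1[CH2:4][C:7](Cl)=[CH:2][CH2:5][C@H:6]1C(F)(F)F`, C5-C6 forms and C4-C8 forms. On the para connection, `Cl[C:7]([CH:2]=[CH2:5])=[CH2:4].O=[N+]([O-])/[CH:8]=[CH:6]/C(F)(F)F>>O=[N+]([O-])[C@@H:8]1[CH2:5][CH:2]=[C:7](Cl)[CH2:4][C@H:6]1C(F)(F)F`, C5-C8 forms and C4-C6 forms.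

In the meta product the nitro-bearing carbon is joined through C4 to the chlorine-bearing C7. In the para product it reaches C7 through C5 and C2. Either way the drawn product holds a ring of six carbons, and the remaining changes read the same: C2-C7 rises to a double bond, C5-C2 drops to a single bond, C7-C4 drops to a single bond and C6-C8 drops to a single bond.

Each connection then goes under two names, exo and endo. The exo meta product `O=[N+]([O-])[C@@H:8]1[CH2:4][C:7](Cl)=[CH:2][CH2:5][C@H:6]1C(F)(F)F` and the endo meta product `O=[N+]([O-])[C@H:8]1[CH2:4][C:7](Cl)=[CH:2][CH2:5][C@@H:6]1C(F)(F)F` have the same connections and are drawn as mirror images. The exo para product `O=[N+]([O-])[C@@H]1CC=C(Cl)C[C@H]1C(F)(F)F` and the endo para product `O=[N+]([O-])[C@H]1CC=C(Cl)C[C@@H]1C(F)(F)F` are related in the same way. The hand drawn is arbitrary, since each path gives both enantiomers. Taking each connection exo and endo gives four paths from one pair of molecules. What does each saddle point look like? How high is each barrier, counted from the same zero?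

Each path is now followed to its saddle point; by bond order is meant the Wiberg bond order in the IAO basis, at B3LYP-D3(BJ)/def2-SVP. Start with the meta connection under the exo name, where C5 meets the carbon with the trifluoromethyl group and C4 meets the carbon with the nitro group. The optimised saddle point has lengths of 2.19 Å for C5-C6 and 2.38 Å for C4-C8 at the transition state of the exo meta path. On the measure just named, C5-C6 stands at 36% of its change in bond order, and C4-C8 stands at 27% of its change in bond order.

The para connection under the exo name swaps the partners: C5 meets the nitro-bearing carbon and C4 meets the carbon with the trifluoromethyl group. Its saddle point has lengths of 2.48 Å for C5-C8 and 2.14 Å for C4-C6 at the transition state of the exo para path. In bond order, C5-C8 stands at 23% of its change in bond order, and C4-C6 stands at 40% of its change in bond order.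

Next comes the endo name, with the meta connection again. The calculation has lengths of 2.26 Å for C5-C6 and 2.32 Å for C4-C8 at the transition state of the endo meta path. As for bond order, C5-C6 stands at 33% of its change in bond order, and C4-C8 stands at 28% of its change in bond order.

The fourth path joins the para connection to the endo name. Its optimised structure has lengths of 2.42 Å for C5-C8 and 2.20 Å for C4-C6 at the transition state of the endo para path. In bond order, C5-C8 stands at 24% of its change in bond order, and C4-C6 stands at 38% of its change in bond order.

With four saddle points in hand, the question of height can be put. Here the level is ωB97M-V/def2-TZVP//B3LYP-D3(BJ)/def2-SVP in the gas phase, energies are told in electronic energy and a barrier is measured from the separated molecules, save where something else is named. In rising order of the barrier in electronic energy above the separated molecules at ωB97M-V/def2-TZVP//B3LYP-D3(BJ)/def2-SVP in the gas phase: the endo para path, 12.7 kcal/mol, and the exo para path, 12.8 kcal/mol, and the exo meta path, 12.9 kcal/mol, and the endo meta path, 13.2 kcal/mol, about the same. Can either of the two para paths be named ahead of the other? In the calculation, the barrier in electronic energy above the separated molecules at ωB97M-V/def2-TZVP//B3LYP-D3(BJ)/def2-SVP in the gas phase of the exo para path and that of the endo para path lie 0.1 kcal/mol apart, which counts as about the same. The endo para path and the exo para path lie too close to name a winner. Across the four paths the calculation has a range of 0.5 kcal/mol between the lowest and the highest value of the barrier in electronic energy above the separated molecules at ωB97M-V/def2-TZVP//B3LYP-D3(BJ)/def2-SVP in the gas phase in the series.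

Where do the saddle points differ? Take the two forming bonds of each. On the meta connection, C4-C8 at the transition state of the exo meta path, 2.38 Å, is longer than C5-C6, 2.19 Å, while C5-C6 at the transition state of the endo meta path, 2.26 Å, is shorter than C4-C8, 2.32 Å. On the para connection, C4-C6 at the transition state of the endo para path, 2.20 Å, is shorter than C5-C8, 2.42 Å, while C5-C8 at the transition state of the exo para path, 2.48 Å, is longer than C4-C6, 2.14 Å. How do the two new bonds of the exo para path stand against each other? At the transition state of the exo para path, C4-C6 is further along than C5-C8. And where on its path does each saddle point lie? The transition state is early in all four paths.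

One question remains, on the four ring products drawn at the start. In rising order of the reaction energy in electronic energy between the separate, relaxed molecules of the two sides at ωB97M-V/def2-TZVP//B3LYP-D3(BJ)/def2-SVP in the gas phase: the endo para path, -55.1 kcal/mol, and the exo para path, -55.1 kcal/mol, and the endo meta path, -54.9 kcal/mol, and the exo meta path, -54.8 kcal/mol, about the same. The small gap between the mirror-image meta products can only come from the conformers computed.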